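The forecaster could see the structures of this step and the list of bonds that change, and it saw none of the calculated numbers. The step as drawn is `C[C:5](C(F)F)=[CH2:6].Clc1ccc([C:7](=[O:4])[O:10][OH:2])cc1>>C[C@@:5]1(C(F)F)[CH2:6][O:2]1.Clc1ccc([C:7]([OH:4])=[O:10])cc1`. As drawn, from left to right, this step is an epoxidation of an alkene by a peracid (the Prilezhaev reaction). Of the two molecules, partner A is `[CH2:6]=[C:5](C)C(F)F`, which bears C5 and C6, and partner B is `[O:4]=[C:7]([O:10][OH:2])c1ccc(Cl)cc1`, which bears O2, H2, O4, C7 and O10.

Start with what the drawing shows. On partner A, C5 carries a methyl group and a difluoromethyl group, and C6 is a bare methylene end. On partner B, O2 stands at the end of the peroxy chain, bonded to O10 and H2, while C7 carries O4, O10 and the chlorinated ring. Reading from left to right, C6-O2 and C5-O2 form, O2-O10 and O2-H2 break, and H2-O4 forms. C6-C5 drops to a single bond in the new ring. On the acid side of the product, O4 carries the former H2 and O10 is drawn as the carbonyl oxygen.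

The forecaster reasoned that the fluorines near C5 would make the double bond a poorer nucleophile. It reasoned that the methyl group would partly make up for this. It expected the chlorine on the ring to make the peracid a slightly better electrophile. The forecaster assumed that the complex would already have paid the entropy cost. It expected a barrier above the complex pushed up by the fluorinated group. The forecaster thought that C5 would be the harder carbon to reach and that positive charge there would get poor support from the fluorines. It expected the oxygen to lean toward C6, with C6-O2 shorter than C5-O2 at the transition state. The forecaster concluded that the carbon-oxygen bonds would still be long and the oxygen-oxygen bond only partly broken, and that the transition state would be early.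

Now the saddle point itself. On the methylene side the calculation has C6-O2 measuring 2.05 Å at the transition state. The forecast of 2.02 Å for C6-O2 turned out 0.03 Å too short, which counts as a hit. On the side that carries the two substituents, the optimised structure has C5-O2 measuring 2.06 Å. The forecast of 2.22 Å for C5-O2 turned out 0.16 Å too long. C6-O2 at the transition state, 2.05 Å, and C5-O2, 2.06 Å, are about the same. For scale, the finished ring carries C6-O2 measuring 1.43 Å at the product end of the path and C5-O2 measuring 1.44 Å.

The oxygen-oxygen link shows O2-O10 measuring 1.42 Å at the reactant end of the path and O2-O10 measuring 1.83 Å at the transition state. For the proton, the computed path shows O2-H2 measuring 0.99 Å at the reactant end of the path and O2-H2 measuring 1.02 Å at the transition state. H2-O4 at the transition state, 1.57 Å, is longer than O2-H2, 1.02 Å.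

How far has each bond come? By bond order is meant the Wiberg bond order in the IAO basis, by charge the IAO charge, at B3LYP-D3(BJ)/def2-SVP. C6-O2 stands at 36% of its change in bond order at the transition state, and C5-O2 stands at 32% of its change in bond order. O2-O10 stands at 47% of its change in bond order. On the proton's side, H2-O4 stands at 16% of its change in bond order, and O2-H2 stands at 13% of its change in bond order. On average the several forming and breaking bonds stand at 29% of their change in bond order. Along the path the bonds change in one stage. The blind forecast that the transition state would be early holds: this is an early transition state.

That leaves the cost of getting there. For the energies, energies are given in free energy (harmonic, 1 atm) at B3LYP-D3(BJ)/def2-TZVP//B3LYP-D3(BJ)/def2-SVP in the gas phase and a barrier is counted from the complex of the two partners, unless something else is named. Between the two ends of the path the calculation has a reaction energy of -47.9 kcal/mol between the minima at the two ends of the path, in free energy (harmonic, 1 atm) at B3LYP-D3(BJ)/def2-TZVP//B3LYP-D3(BJ)/def2-SVP in the gas phase. What does it take to bend the two molecules into their saddle-point shapes? The electronic distortion energy of partner B at B3LYP-D3(BJ)/def2-SVP in the gas phase, 27.7 kcal/mol, is larger than that of partner A, 2.1 kcal/mol. Against this stands an electronic interaction energy of -16.8 kcal/mol between the two distorted partners at the transition state at B3LYP-D3(BJ)/def2-SVP in the gas phase. The 2.1 kcal/mol of electronic energy to distort partner A, the 27.7 kcal/mol of electronic energy to distort partner B and the electronic interaction energy of -16.8 kcal/mol between them add up to the barrier of 13.0 kcal/mol in electronic energy above the separated molecules at B3LYP-D3(BJ)/def2-SVP in the gas phase. The climb from the complex comes out as a barrier of 19.4 kcal/mol above the complex of the two partners, in free energy (harmonic, 1 atm) at B3LYP-D3(BJ)/def2-TZVP//B3LYP-D3(BJ)/def2-SVP in the gas phase. The blind forecast of 18.0 kcal/mol for the barrier in free energy (harmonic, 1 atm) above the complex of the two partners at B3LYP-D3(BJ)/def2-TZVP//B3LYP-D3(BJ)/def2-SVP in the gas phase turned out 1.4 kcal/mol too low, which counts as a hit.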